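In `COC(=O)C[C:8]1=[CH:6][C@@H:9](C)[C:5](=[O:1])[CH2:7]1>>COC(=O)C[C:8](/[CH:6]=[CH:9]/C)=[CH2:7].[C-:5]#[O+:1]`, do C9-C5 and C7-C5 both have to break, and does any atom gain a new partner?

As drawn, from left to right, this step is a cheletropic loss of carbon monoxide from a cyclic ketone to a diene.

Yes, C9-C5 and C7-C5 both break, and no two atoms that stand apart on the left are bonded to each other on the right. The molecule on the left is a methyl ester carrying a five-membered ring with a ketone in it. Within that ring, C5 is the carbonyl carbon, double-bonded to O1 and bonded to C9 and C7. C9 is a stereocentre bearing a methyl group and one hydrogen, and C7 is a methylene. C8, next to C7, carries the side chain, a methylene leading to the ester group. C8 is double-bonded to C6, which bears one hydrogen and is bonded to C9.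

Two molecules stand on the right. One is carbon monoxide, made of C5 and O1, drawn with a triple bond, a formal negative charge on C5 and a formal positive charge on O1. The other is an open-chain diene. In it, C8-C7 rises to a double bond with a methylene end at C7. C9-C6 rises to a double bond, drawn trans, with the methyl group and C8 on opposite sides. C6-C8 drops to a single bond between the two double bonds.

Both levels are run on one set of geometries, from B3LYP-D3(BJ)/def2-SVP; the comparison is of electronic energies in the gas phase; reaction energies are differences between the separate, relaxed molecules of the two sides. For this step the calculation gives a reaction energy of 22.2 kcal/mol at M06-2X/def2-TZVP and of 23.9 kcal/mol at ωB97M-V/def2-TZVP, a shift of +1.7 kcal/mol. For this class (454 counted steps), the same change of level shifts the reaction energy by +1.8 kcal/mol in the median, by +1.0 kcal/mol to +2.6 kcal/mol in eight of ten; this step, one of those counted, lies inside that span. Given a further step of the class, its reaction energy at M06-2X/def2-TZVP plus 1.8 kcal/mol stands for the one at ωB97M-V/def2-TZVP, with a margin of 0.8 kcal/mol, as far as that span reaches from the median; such a margin covers the move from one level to the other and says nothing of the error left at the second. Applied to this step, the rule turns 22.2 kcal/mol into 24.0 kcal/mol (plus 1.8 kcal/mol), against 23.9 kcal/mol at ωB97M-V/def2-TZVP; the two values lie 0.1 kcal/mol apart, inside the margin.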